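Notes to self, nitrone step. The ring where the bonds change has five atoms at the saddle point, in the reaction as drawn: `C=CC[N+:4](=[CH2:5])[O-:2].COC[C:1](C)=[CH2:9]>>C=CC[N:4]1[CH2:5][CH2:9][C@@:1](C)(COC)[O:2]1`. Going round it: C5, N4, O2, C1, C9.

As drawn, from left to right, this step is a 1,3-dipolar cycloaddition of a nitrone to an alkene.

Reading the left side: N4 carries the formal positive charge, O2 the formal negative charge, and C5 is a methylene end joined to N4 by a double bond. N4 also bears the allyl group, whose own double bond comes through the step as drawn. In the partner, C9 is the methylene end of the double bond, and C1 bears a methyl group and a methoxymethyl group.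

Two bonds form: C5-C9 and O2-C1. C5-N4 drops to a single bond, and so does C9-C1. The product has a five-membered ring containing N4 and O2, with both formal charges gone. The transition state is exo, with methyl as the reference group.

The saddle point and the minima on both sides were optimised at B3LYP-D3(BJ)/def2-SVP. Every other level below is a single point on those structures. How high is the barrier at the geometry's own level? How far from that number does each other level land, and what does each give for the reaction energy?

Energies are given in electronic energy at B3LYP-D3(BJ)/def2-SVP in the gas phase and a barrier is counted from the separated molecules, unless something else is named. The geometry's own level has a barrier of 5.2 kcal/mol in electronic energy above the separated molecules at B3LYP-D3(BJ)/def2-SVP in the gas phase. For the whole step it has a -35.0 kcal/mol reaction energy in electronic energy between the separate, relaxed molecules of the two sides at B3LYP-D3(BJ)/def2-SVP in the gas phase.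

Now swap the basis set and keep the name of the functional. The saddle point there lies at a barrier of 10.4 kcal/mol in electronic energy above the separated molecules at B3LYP-D3(BJ)/def2-TZVP//B3LYP-D3(BJ)/def2-SVP in the gas phase. The two sides of the step are separated by a -26.7 kcal/mol reaction energy in electronic energy between the separate, relaxed molecules of the two sides at B3LYP-D3(BJ)/def2-TZVP//B3LYP-D3(BJ)/def2-SVP in the gas phase. Set against B3LYP-D3(BJ)/def2-SVP, B3LYP-D3(BJ)/def2-TZVP//B3LYP-D3(BJ)/def2-SVP raises the barrier, counted from the separated molecules, by 5.2 kcal/mol; both barriers are in electronic energy in the gas phase.

Keep that basis set and swap the functional. This single point yields a barrier of 8.6 kcal/mol in electronic energy above the separated molecules at PBE0-D3(BJ)/def2-TZVP//B3LYP-D3(BJ)/def2-SVP in the gas phase. On the same pair of sides it yields a -36.0 kcal/mol reaction energy in electronic energy between the separate, relaxed molecules of the two sides at PBE0-D3(BJ)/def2-TZVP//B3LYP-D3(BJ)/def2-SVP in the gas phase. Set against B3LYP-D3(BJ)/def2-SVP, PBE0-D3(BJ)/def2-TZVP//B3LYP-D3(BJ)/def2-SVP raises the barrier, counted from the separated molecules, by 3.4 kcal/mol; both barriers are in electronic energy in the gas phase.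

Same basis set again for the last one. Here the step has a barrier of 10.8 kcal/mol in electronic energy above the separated molecules at ωB97M-V/def2-TZVP//B3LYP-D3(BJ)/def2-SVP in the gas phase. Between the two sides stands a -37.9 kcal/mol reaction energy in electronic energy between the separate, relaxed molecules of the two sides at ωB97M-V/def2-TZVP//B3LYP-D3(BJ)/def2-SVP in the gas phase. Set against B3LYP-D3(BJ)/def2-SVP, ωB97M-V/def2-TZVP//B3LYP-D3(BJ)/def2-SVP raises the barrier, counted from the separated molecules, by 5.6 kcal/mol; both barriers are in electronic energy in the gas phase.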